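Student: What goes on between the substrate and the water in this reaction: `n1c(Cn2cc(c([nH:1][c:4]2=[O:6])=O)F)[nH]c2c1cc(cc2)F.[OH2:3]>>c1([nH]c2ccc(cc2n1)F)Cn1[c:4]([n:1]c(c(c1)F)=O)[OH:6].[OH2:3]`?

Tutor: Let us read the drawing carefully, beginning with the neighbours of the reacting atoms. The substrate has a six-membered ring that holds two nitrogens and two carbonyl groups. N1 carries H1 and stands between the two carbonyl carbons. One of these carbons is C4, which bears O6. The other is joined to the ring carbon that carries fluorine. The second ring neighbour of C4 is the nitrogen with the methylene group, and that methylene group links the ring to a fused ring system. The water brings O3 with H3 on it.

Now compare the two sides. In the product, O6 carries the former H3 as a hydroxyl group on C4, N1 has lost H1, and the water holds H1 in place of H3. So O6-H3 and H1-O3 form, while N1-H1 and H3-O3 break. C4-O6 falls to a single bond, and N1-C4 gains double-bond character. As drawn, the step is a proton shift from a nitrogen to the oxygen of the carbonyl group beside it, with water carrying the proton.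

That leaves some open questions. How long are these bonds at the transition state? Which of the new bonds is the longer there? What happens at C4? How high is the barrier?

Take the breaking bonds in the reactant as the reference: the calculation yields an N1-H1 distance of 1.02 Å at the path's reactant end and H3-O3 at 0.97 Å at the path's start. The saddle point stretches them, with an N1-H1 distance of 1.42 Å in the transition structure and H3-O3 at 1.16 Å in the transition structure. Now the new bonds. O6-H3 in the transition state, 1.27 Å, is longer than H1-O3, 1.12 Å. In the product, the computed structure has O6-H3 measuring 1.00 Å at the end of the path and H1-O3 at 0.98 Å at the path's end.

Lengths are one measure, and bond orders are another. Here, GFN2-xTB gave the Wiberg bond orders. For the new bonds, the saddle point shows an O6-H3 bond order of 0.34 at the saddle and an H1-O3 bond order of 0.58. For the breaking bonds, it shows an N1-H1 bond order of 0.27 and an H3-O3 bond order of 0.49. Around C4, the same structure has an N1-C4 bond order of 1.36 and a C4-O6 bond order of 1.32.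

Now we can turn to the energy. Both geometries and energies stem from a neural network potential, OrbMol v2. The potential was trained to match ωB97M-V with def2-TZVPD. The electronic energies were corrected by a small network trained on related steps at the potential's target DFT level. For the numbers that come next, gas-phase free energy (1 atm, 298 K, low modes after Grimme) is meant, measured from the complex of both partners. This step has a barrier that comes to 19.0 kcal/mol. And where do the products lie? The calculation assigns the step a reaction energy that comes to 14.1 kcal/mol, between the path's two minima, the products staying together as one complex. The barrier is counted from one conformer and arrangement of the partners, and a lower one may exist. Thermal terms come from the potential without the correction.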